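The step reads as follows: `[Au+:1]<-1(<-[C:3]2N(C(C)C)C=CN2C(C)C)<-[C:4](c2c(c(c(Nc3ncc(s3)C(c3c(cccc3)Cl)=O)cc2)F)[NH2:5])#[C:2]1C>>[Au:1]([C:4]1=[C:2](C)[NH2+:5]c2c(F)c(Nc3sc(C(=O)c4ccccc4Cl)cn3)ccc12)<-[C:3]1N(C(C)C)C=CN1C(C)C`. In the drawing C2-N5 forms, and Au1-C2 breaks. The step is the closure of a five-membered ring by a neighbouring heteroatom on a gold-bound alkyne. In the starting complex Au1 carries a diisopropyl imidazolylidene carbene. The same gold atom holds the alkyne side-on through C4 and C2. C2 carries a methyl group, and C4 carries a benzene ring. The ring carbon next to the one bonded to C4 bears the amino group N5, and the carbon beyond it bears fluorine. The following ring carbon bears a nitrogen-linked thiazole, and that thiazole carries a ketone with a chlorophenyl group. In the end form, N5 holds two hydrogens and sits in a new ring with C2, C4 and the benzene ring carbons, while Au1 holds C4 and the carbene. Both energies and geometries are those of OrbMol v2, a neural network potential. The drawing leaves several matters open. This is one step of the cycle, from a complex taken as already formed. Does Au1 stay on both alkyne carbons on the way to the transition state? Does the carbon-carbon unit keep its alkyne length? How far apart are C2 and N5 at the transition state? Does the carbene bond to gold change? How tall is the climb, and on which side of the start does the step end? The gold contacts answer first. Au1-C4 is 2.29 Å in the first minimum, 2.09 Å at the saddle point and 2.05 Å in the second minimum. Au1-C2 reads 2.70 Å in the transition state, against 2.24 Å in the first minimum and 3.05 Å in the second minimum. The angle Au1-C4-C2 is 72° in the first minimum, 105° at the transition state and 127° in the second minimum. The alkyne unit comes next. In the first minimum C4-C2 is 1.23 Å, at the transition state 1.26 Å, in the second minimum 1.34 Å. The new ring takes shape along one contact. C2-N5 runs from 2.30 Å at the saddle point to 1.53 Å in the second minimum. The carbene stays in place on the metal. Au1-C3 is 2.04 Å in the first minimum, 2.04 Å at the saddle and 2.06 Å in the second minimum. At the saddle point the angle C3-Au1-C4 is 177°, in the second minimum 179°. OrbMol v2 imitates ωB97M-V/def2-TZVPD; a small network trained at that level on similar steps corrected the electronic energies. The whole holds one positive charge in all, and no counterion was included. Counting starts at the starting form, with gas-phase electronic energy. The forward path takes a climb of 16.4 kcal/mol to the saddle point. The path was followed from a single initial conformer. The step ends 2.5 kcal/mol below its start. The second minimum then faces an activation barrier of 18.9 kcal/mol for the way back. Zero-point energy is left out of the electronic energies.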